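Look first at what sits on the reacting atoms of `CCO[C:8]([N:6](C)[CH2:1][CH:3]=[CH2:7])=[CH2:2]`. C8 carries an ethoxy group and is doubly bonded to the terminal methylene C2. N6 bears a methyl group and is tied both to C8 and to the allyl methylene C1, which continues through C3 to the terminal methylene C7. What has to happen to reach `CCO/[C:8](=[N:6]/C)[CH2:2][CH2:7][CH:3]=[CH2:1]`? C2-C7 forms and N6-C1 breaks. C8-N6 rises to a double bond, C2-C8 drops to a single bond, C1-C3 rises to a double bond, and C3-C7 drops to a single bond. At the transition state the reacting atoms form a ring of six atoms, a chair.

How high would you put the climb with the structures alone before you? The forecaster reasoned that the nitrogen lone pair and the ethoxy oxygen both push electron density toward C2. It thought that this should make C2 nucleophilic toward C7. The forecaster also argued that positive character growing on nitrogen would be steadied by the alkoxy group on C8, so it expected a barrier beneath that of a plain allyl vinyl ether. For the reaction energy, the forecaster judged the new bonds to be stronger than those given up. It thought that the stabilised double bond of the reactant would temper the gain, so it expected a moderate release of energy.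

Now you need a convention: barriers are counted from the reactant at its lowest located minimum; unless something else is named they are given in electronic energy, in the gas phase, at ωB97M-V/def2-TZVP//B3LYP-D3(BJ)/def2-SVP. For this saddle point the calculation gives a barrier in electronic energy above the reactant at its lowest located minimum at ωB97M-V/def2-TZVP//B3LYP-D3(BJ)/def2-SVP in the gas phase that comes to 35.8 kcal/mol. On the height of the climb, the blind forecast of 25.0 kcal/mol for the barrier in electronic energy above the reactant at its lowest located minimum at ωB97M-V/def2-TZVP//B3LYP-D3(BJ)/def2-SVP in the gas phase lies 10.8 kcal/mol under the calculated value. The blind forecast of -16.0 kcal/mol for the reaction energy in electronic energy between the separate, relaxed molecules of the two sides at ωB97M-V/def2-TZVP//B3LYP-D3(BJ)/def2-SVP in the gas phase lies 1.5 kcal/mol under the calculated value and counts as a hit.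

Which other numbers describe the same saddle point? Start with the kind of energy. With the zero-point term included you get a barrier in electronic energy with zero-point energy above the reactant at its lowest located minimum at ωB97M-V/def2-TZVP//B3LYP-D3(BJ)/def2-SVP in the gas phase that comes to 34.8 kcal/mol. The enthalpy of activation is the enthalpy of the transition state minus that of the reactant, thermal terms included. Here going from electronic energy to enthalpy at B3LYP-D3(BJ)/def2-SVP in the gas phase lowers the barrier, counted from the reactant at its lowest located minimum, by 1.7 kcal/mol. Next, going from electronic energy to free energy (harmonic, 1 atm) at B3LYP-D3(BJ)/def2-SVP in the gas phase moves the barrier, counted from the reactant at its lowest located minimum, by 0.8 kcal/mol, which counts as about the same. Change the treatment of the low modes and the standard state, and the result is a barrier in free energy (low modes after Grimme, 1 M) above the reactant at its lowest located minimum at ωB97M-V/def2-TZVP//B3LYP-D3(BJ)/def2-SVP in the gas phase that comes to 35.8 kcal/mol.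

And from where do you count? Follow the path back from the saddle point to its own end, and you find a barrier in electronic energy above the minimum at the reactant end of the path at ωB97M-V/def2-TZVP//B3LYP-D3(BJ)/def2-SVP in the gas phase that comes to 32.4 kcal/mol.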